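Student: What does this one molecule do, and how high is its barrier?

Tutor: Read the groups off the drawing: `[H]/[O+:2]=[C-:4]/[CH:1](C)/[C:5](N)=C(\C)O>>C/C(O)=[C:5](N)\[C:4]([OH:2])=[CH:1]/C`. The steps classed with this one are steps that start from one molecule, taken from a public data set and computed anew; they share one pattern of bonds with it: a carbon-carbon bond forms, a carbon-carbon bond breaks, a carbon-carbon single bond becomes a double bond and a carbon-oxygen double bond becomes a single bond. The class takes in which changing bonds share an atom and leaves out all else in a structure; in size the members go up to 10 non-hydrogen atoms.

The reactant is one open-chain molecule with formal charges on two neighbouring atoms. O2 carries a hydrogen and a formal plus charge, and it is double-bonded to C4, which carries a formal minus charge. C4 has one further neighbour, C1. C1 is a saturated carbon with a hydrogen and a methyl group, and it is bonded to C5 as well. C5 bears an amino group and is double-bonded to a carbon outside the labels, and that carbon bears a methyl group and a hydroxyl group.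

Four bonds change. C4-C5 forms and C5-C1 breaks, and C5 thereby changes its partner between the adjacent atoms C1 and C4. C4-O2 drops to a single bond and C4-C1 rises to a double bond. At the saddle point C1, C4 and C5 form a ring of three atoms, and O2 lies outside it. The product is a neutral diene: C4 now bears a hydroxyl group and C5, and its new double bond runs to C1.

B3LYP-D3(BJ)/def2-SVP, gas phase, for energies, geometries and harmonic frequencies alike; in this class one molecule passes through the saddle point, and both barriers count from the minimum at the reactant end of the path. At absolute zero the vibrations still hold energy, the zero-point energy; its change up to the saddle point corrects the electronic barrier. -1.5 kcal/mol: that is the correction of this step, whose barrier is 21.1 kcal/mol in electronic energy and 19.6 kcal/mol with zero-point energy. 46 of this class's steps give a median correction of -1.1 kcal/mol; their middle four fifths span -1.9 kcal/mol to -0.7 kcal/mol; the step told here lies inside that range. On a further step of the class take 1.1 kcal/mol off the electronic barrier and keep a margin of 0.8 kcal/mol: that held in at least four of five counted steps. The rule's answer for this step is 20.0 kcal/mol, the calculated barrier 19.6 kcal/mol; they part by 0.4 kcal/mol: inside the margin.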